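`[BH3-:7][NH3+:5].COc1cccc([C:1](C(F)(F)F)=[O:9])c1>>[BH2:7][NH2:5].COc1cccc([C@@H:1](C(F)(F)F)[OH:9])c1`

`[BH3-:7][NH3+:5].FC(F)(F)[C:1](c1ccncc1)=[O:9]>>[BH2:7][NH2:5].FC(F)(F)[C@H:1](c1ccncc1)[OH:9]`

The two reactions shown share their class: either one, taken from left to right as drawn, is a transfer of two hydrogens from an amine borane to a carbonyl group.

One group separates the two drawings: the aromatic ring on C1, which is a 3-methoxyphenyl group in the 3-methoxyphenyl member and a 4-pyridyl group in the 4-pyridyl member. On the left-hand side of each reaction stand two molecules. One is the amine borane, with a formal negative charge on B7 and a formal positive charge on N5; H7 sits on B7 and H5 on N5. The other is a ketone: C1 carries the double bond to O9, a trifluoromethyl group and the aromatic ring. On the right-hand side stand two molecules again. One is the boron-nitrogen compound, with B7 still joined to N5, two hydrogens on each of these atoms and the formal charges gone. The other is a secondary alcohol, in which C1 bears O9, the former H7, the trifluoromethyl group and the aromatic ring. The new bonds are H5-O9 and H7-C1. H5-N5 and B7-H7 break, and C1-O9 drops to a single bond. On both sides of each reaction, the changed ring is bonded directly to C1, an atom whose bonds change. The methoxy group of the 3-methoxyphenyl member stands further off, on a ring carbon meta to the one bearing C1. The ring nitrogen of the 4-pyridyl member stands further off too, opposite the ring carbon bearing C1.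

Only the level changes; the reaction energies stay electronic and in the gas phase; structures are not part of the comparison: reactants and products are those optimised at B3LYP-D3(BJ)/def2-SVP for both levels; either member's reaction energy is a difference between the separate, relaxed molecules of the two sides: right-hand side less left-hand side; lower means more negative or less positive, and a lower member is named only where the two differ by more than 1.0 kcal/mol. Taken at B3LYP-D3(BJ)/def2-SVP, the reaction energy is -23.2 kcal/mol in the 3-methoxyphenyl member's case and -25.8 kcal/mol in the 4-pyridyl member's: a difference of 2.6 kcal/mol, and the 4-pyridyl member lies lower. The reaction energies at B3LYP-D3(BJ)/def2-TZVP are -23.7 kcal/mol (the 3-methoxyphenyl member) and -26.4 kcal/mol (the 4-pyridyl member): a difference of 2.7 kcal/mol, and the 4-pyridyl member lies lower. The difference, the 4-pyridyl member's reaction energy less the 3-methoxyphenyl member's, is what a formal exchange would cost or give: the 4-pyridyl member's reaction forwards together with the 3-methoxyphenyl member's backwards. The 3-methoxyphenyl member's reaction energy shifts by -0.5 kcal/mol between B3LYP-D3(BJ)/def2-SVP and B3LYP-D3(BJ)/def2-TZVP; the 4-pyridyl member's shifts by -0.6 kcal/mol; the difference was -2.6 kcal/mol and becomes -2.7 kcal/mol: a change of 0.1 kcal/mol. For this class the count runs over 271 pairs, which draw on 249 reactions: the median shift of a reaction energy is 0.5 kcal/mol in size, the median change of a difference 0.4 kcal/mol; eight in ten differences change by 1.0 kcal/mol or less; a lower member is named at B3LYP-D3(BJ)/def2-SVP in 198 pairs; at B3LYP-D3(BJ)/def2-TZVP that member stays lower in 187, gives way in none, and the call is too close in 11; this pair is part of that count. Looking ahead to the next pair of this class, no correction is applied: the difference at B3LYP-D3(BJ)/def2-SVP is taken over at B3LYP-D3(BJ)/def2-TZVP, and eight times out of ten that misses by 1.0 kcal/mol or less; the ranking is kept in 187 of 198 ranked pairs; single reaction energies are shifted more, but less than twice as much: 0.5 kcal/mol against 0.4 kcal/mol in the median; the 1.0 kcal/mol reflects how the differences scatter, not how accurate either level is. This pair's own difference changes by 0.1 kcal/mol between the two settings, within the rule's 1.0 kcal/mol; the 4-pyridyl member stays the lower member, at B3LYP-D3(BJ)/def2-SVP and at B3LYP-D3(BJ)/def2-TZVP.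

How often such an estimate holds was counted on some computed cases of the class; for further cases it may hold less often.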